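Start with what sits at the atoms that react. In the alkyne `CC[C:3]#[C:1]C(=O)OC`, the triple bond joins C3 and C1; C3 carries an ethyl group, attached through its methylene carbon, and C1 carries a methyl ester group, attached through its carbonyl carbon. In the carbene `[F:5][C:9][F:2]`, the single carbon C9 carries two fluorines, F5 and F2. The reaction as drawn is `[F:5][C:9][F:2].CC[C:3]#[C:1]C(=O)OC>>CC[C:3]1=[C:1](C(=O)OC)[C@:9]1([F:5])[F:2]`. As drawn, from left to right, this step is an addition of a singlet carbene to an alkyne (a cyclopropene forms).

Each end of the triple bond has one substituent and no hydrogen, and the two substituents differ, so the two alkyne carbons are distinct atoms in the drawing. The ester group on C1 holds a carbonyl oxygen and a methoxy oxygen, and neither oxygen is bonded to a reacting atom. The carbene brings one carbon to the alkyne, and that carbon, C9, takes up both new bonds. C9-C3 forms at the ethyl-bearing end and C9-C1 forms at the ester-bearing end. C3-C1 drops to a double bond. No atom leaves in this step: the two molecules become one, and every atom of both is present in `CC[C:3]1=[C:1](C(=O)OC)[C:9]1([F:5])[F:2]`. What is new in that product is a three-membered ring of C1, C3 and C9, with the double bond inside it between C1 and C3, and C9 as a ring carbon bearing F5 and F2; the ethyl group on C3 and the ester group on C1 remain as ring substituents.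

The geometries come from B3LYP-D3(BJ)/def2-SVP; the barriers, electronic energies in the gas phase, count from the separated molecules. Between B3LYP-D3(BJ)/def2-SVP and B3LYP-D3(BJ)/def2-TZVP this step's barrier moves by +2.6 kcal/mol: from 3.0 kcal/mol to 5.6 kcal/mol. Over 35 steps of the class, computed alike, that change has a median of +2.9 kcal/mol; its middle eight tenths run from +2.4 kcal/mol to +3.5 kcal/mol: this step lies inside that span. For a next step of this class computed alike: add the class's median to the barrier at B3LYP-D3(BJ)/def2-SVP and allow for 0.6 kcal/mol: in eight of ten or more of these steps the sum lay that near the barrier at B3LYP-D3(BJ)/def2-TZVP. This step's own sum, 5.9 kcal/mol, misses its barrier at B3LYP-D3(BJ)/def2-TZVP by 0.3 kcal/mol: within the allowance; with nothing added the two barriers lie 2.6 kcal/mol apart; this step is itself among the 35 steps counted.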